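`CN(C)[C@H]1CS[C@@H]([C:6](c2ccccc2)=[O:4])SC1.[IrH+:7]1<-2<-3<-4<-5(<-[NH2:1]CC[N:3]1S(=O)(c1ccc(cc1)C)=O)<-[c]1([c]5([c]4(C)[c]2([c-]31C)C)C)C`

A: On both sides of the step stand the dithiane ring, its dimethylamino group, the phenyl group on C6 and the carbon chain joining N1 to N3.

B: Here is the step: `CN(C)[C@H]1CS[C@@H]([C:6](c2ccccc2)=[O:4])SC1.[IrH+:7]1<-2<-3<-4<-5(<-[NH2:1]CC[N:3]1S(=O)(c1ccc(cc1)C)=O)<-[c]1([c]5([c]4(C)[c]2([c-]31C)C)C)C>>CN(C)[C@H]1CS[C@@H]([C@H:6](c2ccccc2)[OH:4])SC1.[Ir+:7]<-1<-2<-3<-45([N:3](CC[NH:1]5)S(=O)(=O)c5ccc(C)cc5)<-[c]5(C)[c]4(C)[c-]3(C)[c]1(C)[c]52C`, a phenyl ketone on a dithiane ring, meeting an iridium hydride complex.

A: The carbon between the ring's sulfur atoms holds C6, and the dimethylamino group sits on the ring carbon across from it. The ligands on Ir7 at the start include pentamethylcyclopentadienyl and a tosylated ethylenediamine. N1 and N3 both hold Ir7, giving a five-membered ring that contains the metal.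

B: The step is the reduction of a carbonyl group by an iridium hydride and the amine bound beside it.

A: As drawn, C6-H7 and O4-H1 form, and Ir7-H7 and N1-H1 break.

B: The source of both geometries and energies is OrbMol v2, which is a neural network potential.

A: The two drawn molecules form a single complex at the start and at the end.

B: This is one step of the cycle, from a complex treated as formed.

A: The charges drawn on the metal and on its ring cancel, and the complex is neutral.

B: The forecaster had the structures, the type of step, the method and a remark on the start, but no number. The forecaster judged the hydride fairly hydridic, as the ring with its methyl groups donated strongly and N3 could take up the metal's changing electron demand, though the tosyl group left the metal poorer in electrons than an untosylated diamine would. It reasoned that the N1-H1 bond, acidic on a nitrogen held by the metal, would form a hydrogen bond to O4 and keep the carbonyl beside the hydride in a six-membered outer-sphere arrangement. It pictured one concerted but asynchronous event, with H7 reaching C6 well ahead of H1 settling on O4. The dithiane carbon seemed to activate the carbonyl by withdrawing electrons, at the price of giving up conjugation with the phenyl ring, while the dimethylamino group seemed too remote to count for much. In the gas phase it saw nothing to ease the charge building at the saddle point, which pushed that point later and added to the cost, as did the contacts holding the starting complex together. It judged the barrier moderate, given the strong bonds between iridium and hydrogen, and expected the metal's bond to the hydride to stretch only a little and the new bond to carbon to stay long at the transition state.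

A: OrbMol v2 imitates ωB97M-V/def2-TZVPD; a small network trained at this level on like steps corrected its electronic energies.

B: Zero-point energy is left out of the electronic energies, and a hydrogen moves in this step.

A: The measure is gas-phase electronic energy, from the starting minimum.

B: The path takes a climb of 21.0 kcal/mol to the saddle point.

A: One conformer and arrangement of the partners was followed, and a lower one is not ruled out.

B: The guess for the barrier, 11.0 kcal/mol, proved 10.0 kcal/mol too low.

A: The end lies at -0.4 kcal/mol against the start, which counts as level.

B: Now the atoms on the move. At the saddle point the hydride lies nearer to carbon than to the metal but still bridges both, and the proton is on the move.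

A: Take the metal's side first. Ir7-H7 passes from 1.59 Å in the reactant form to 1.96 Å at the saddle. For Ir7-H7 in the transition structure the guess was 1.73 Å, 0.23 Å too short.

B: Then the carbon's side. C6-H7 passes from 1.25 Å at the transition state to 1.10 Å in the product form. On C6-H7 at the transition state the forecaster named 1.55 Å, which is 0.30 Å too long.

A: Now H1. N1-H1 is 1.02 Å in the reactant form and 1.09 Å at the transition state. No length is given for O4-H1 in the transition state, where the method is less certain. O4-H1 is 0.99 Å in the product form.

B: The carbonyl carbon and its oxygen come next. O4-C6 is 1.22 Å in the reactant form, 1.31 Å at the saddle point and 1.41 Å in the product form.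

A: Then the metal's nitrogens. In the reactant form Ir7-N1 is 2.15 Å, at the saddle point 2.12 Å, in the product form 2.00 Å. Ir7-N3 is 2.13 Å in the reactant form, 2.09 Å in the transition state and 2.01 Å in the product form.

B: Last, the angles. The angle Ir7-H7-C6 measures 151° in the transition state, and the angle N1-H1-O4 is 162° at the saddle.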